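What the forecaster had: the structures and the list of bonds that change. What it lacked: every number of the calculation.

The step as drawn: `c1(-c2cc(C)n(c2C)C)csc(n1)NC(=O)[C@@H]([NH2+:6][C@@:5]([O-:7])(Oc1ccccc1)OC(C)(C)C)NCC(=O)O.c1[nH:2][c:1](ccc1)=[O:11]>>N(C(=O)[C@H](NCC(O)=O)[NH:6][C@:5](Oc1ccccc1)([OH:7])OC(C)(C)C)c1scc(-c2cc(C)n(c2C)C)n1.[c:1]1(cccc[n:2]1)[OH:11]`

The drawing shows a proton relay through 2-pyridone that turns a zwitterionic tetrahedral adduct into the neutral form.

Reading the left side: in the substrate, N6 bears H6 and a positive charge, and it is bonded to C5. C5 carries O7 with a negative charge, a phenoxy group and a tert-butoxy group. In the pyridone, N2 bears H2 and belongs to a six-membered ring, where it is bonded to C1, and C1 carries O11. Two bonds form, O7-H2 and H6-O11, and two break, N6-H6 and N2-H2. On the right side, the former H2 sits on O7 and the former H6 sits on O11. C5 then carries a hydroxyl group, N6 is a neutral amine nitrogen, and O11 is a hydroxyl group on C1 of the ring.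

The forecaster reasoned that a charge-separated adduct should be very unstable. It reasoned that neutralising it should be strongly downhill. The forecaster judged O7 to be a strong base and the ammonium a good acid. It expected the two weak contacts to the pyridone to be short and polarised, and it reasoned that the main cost should be moving two protons together and distorting the ring of contacts. The forecaster guessed its barrier from that cost.

A strongly exothermic step should have an early transition state, with both hydrogens nearer their donors. The forecaster judged the alkoxide to be the stronger driver, so H2 should move first. It expected N2-H2 to be clearly stretched at the transition state. Protonating O11 of a neutral pyridone should be less favourable on its own, so that transfer should come second. It expected H6-O11 to stay long, with H6 closer to N6 or shared with it.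

Now the calculation. The neural network potential OrbMol v2 supplied structures and energies. Barriers count from the minimum at the start of the path, in gas-phase electronic energy; at the start of the path the molecules form a single complex.

For the overall step, the calculation returns a reaction energy of -2.6 kcal/mol, between the minima at either end, with the products together as one complex. At this level, and between these minima, the step is less downhill than the forecaster expected. Next, the height: this step has a 5.1 kcal/mol barrier. The blind guess of 3.0 kcal/mol for the barrier lay 2.1 kcal/mol too low. One arrangement and conformer of the partners was followed, and a lower one may exist.

On to the bonds. The Wiberg bond orders are those of GFN2-xTB. For the two bonds that break, the computation returns an N6-H6 bond order of 0.39 at the transition state and an N2-H2 bond order of 0.63. For the two that form, the numbers are worth keeping as a pair: an O7-H2 bond order of 0.25 and an H6-O11 bond order of 0.48. These bond orders put H6 further along than H2, so the guess that H2 would move first did not hold. At C5 and at C1 the computed structure has a C5-O7 bond order of 1.20 and an O11-C1 bond order of 1.31.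

Lengths next, atom by atom. At N6 the optimised structures have N6-H6 of length 1.05 Å at the reactant end and N6-H6 at 1.33 Å at the saddle point. O7 is the atom that receives H2. There the geometries give O7-H2 measuring 1.00 Å at the path's product end and O7-H2 at 1.38 Å at the saddle.

Back to the pyridone nitrogen, where the computed distances are N2-H2 at 1.04 Å at the path's start and N2-H2 at 1.13 Å at the transition state. The forecast of 1.25 Å for N2-H2 proved 0.12 Å too long.

Last, the pyridone oxygen, with an H6-O11 distance of 0.99 Å at the end of the path and H6-O11 at 1.18 Å at the transition state. The forecast of 1.35 Å for H6-O11 lay 0.17 Å too long. The potential was built to copy ωB97M-V in def2-TZVPD. The energy of the saddle point was lowered by three tenths of a kcal/mol, a correction fitted to DFT on related steps. Zero-point energy is not part of the electronic energies, and a hydrogen moves in this step.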